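`O=c1o[cH:3][cH:4][cH:8][cH:1]1.COB(OC)/[CH:7]=[CH:6]/C`

Two new bonds have to be made, C1-C6 and C3-C7, and no bond breaks as drawn: `O=c1o[cH:3][cH:4][cH:8][cH:1]1.COB(OC)/[CH:7]=[CH:6]/C>>COB(OC)[C@@H:7]1[C@@H:3]2OC(=O)[C@@H:1]([CH:8]=[CH:4]2)[C@H:6]1C`. In the six-membered ring of the pyrone, C1 stands next to the carbonyl carbon and C3 next to the ring oxygen. On the alkene, C6 carries the methyl group and C7 the boron atom. C4-C3, C1-C8 and C6-C7 drop to single bonds, and C8-C4 rises to a double bond. The ring oxygen and the carbonyl carbon remain as a two-atom bridge between C3 and C1. The step drawn here, read from left to right, is a Diels-Alder reaction of a 2-pyrone with an alkene.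

How high is the pass between these molecules and this product? A height needs a convention, and here barriers are counted from the separated molecules; unless something else is named they are given in electronic energy, in the gas phase, at ωB97M-V/def2-TZVP//B3LYP-D3(BJ)/def2-SVP. On that footing the calculation finds a barrier of 19.1 kcal/mol in electronic energy above the separated molecules at ωB97M-V/def2-TZVP//B3LYP-D3(BJ)/def2-SVP in the gas phase.

Which other numbers does the same saddle point carry, and what do the vibrations add? With zero-point energy included, the step has a barrier of 21.0 kcal/mol in electronic energy with zero-point energy above the separated molecules at ωB97M-V/def2-TZVP//B3LYP-D3(BJ)/def2-SVP in the gas phase.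

What does enthalpy make of it? The step comes out with a barrier of 20.0 kcal/mol in enthalpy above the separated molecules at ωB97M-V/def2-TZVP//B3LYP-D3(BJ)/def2-SVP in the gas phase. Going from electronic energy to enthalpy at B3LYP-D3(BJ)/def2-SVP in the gas phase moves the barrier, counted from the separated molecules, by 0.9 kcal/mol, which counts as about the same.

And what does free energy give, with every vibration treated as harmonic? The step now stands at a barrier of 35.8 kcal/mol in free energy (harmonic, 1 atm) above the separated molecules at ωB97M-V/def2-TZVP//B3LYP-D3(BJ)/def2-SVP in the gas phase. Going from electronic energy to free energy (harmonic, 1 atm) at B3LYP-D3(BJ)/def2-SVP in the gas phase raises the barrier, counted from the separated molecules, by 16.7 kcal/mol.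

What becomes of that figure when the soft vibrations are handled differently? The treatment of low modes after Grimme gives each vibration an entropy between that of a harmonic oscillator and that of a free rotor, the closer to the rotor the softer the vibration, while zero-point energy and enthalpy stay harmonic. Handled in this way, the step has a barrier of 36.0 kcal/mol in free energy (low modes after Grimme, 1 atm) above the separated molecules at ωB97M-V/def2-TZVP//B3LYP-D3(BJ)/def2-SVP in the gas phase.

Last comes the standard state: what changes when the reference is a concentration in place of a pressure? The harmonic treatment now yields a barrier of 33.9 kcal/mol in free energy (harmonic, 1 M) above the separated molecules at ωB97M-V/def2-TZVP//B3LYP-D3(BJ)/def2-SVP in the gas phase. The treatment after Grimme yields a barrier of 34.1 kcal/mol in free energy (low modes after Grimme, 1 M) above the separated molecules at ωB97M-V/def2-TZVP//B3LYP-D3(BJ)/def2-SVP in the gas phase.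

Where does the step lead? The path shows a -12.6 kcal/mol reaction energy in electronic energy between the minima at the two ends of the path at B3LYP-D3(BJ)/def2-SVP in the gas phase. The step has a -19.5 kcal/mol reaction energy in electronic energy between the minima at the two ends of the path at ωB97M-V/def2-TZVP//B3LYP-D3(BJ)/def2-SVP in the gas phase.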